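Notes for later, on one step. The forecaster saw the structures, the bonds that change, the level, the medium and the question, and it saw no number from the calculation. The drawn reaction: `C[N:9]=[N+:3]=[N-:2].C[C:6]#[C:7]c1ccc(F)cc1>>C[n:9]1[n:3][n:2][c:6](C)[c:7]1-c1ccc(F)cc1`. As drawn, from left to right, this step is a 1,3-dipolar cycloaddition of an azide to an alkyne. Partner A is `C[N:9]=[N+:3]=[N-:2]`, which bears N2, N3 and N9, and partner B is `C[C:6]#[C:7]c1ccc(F)cc1`, which bears C6 and C7.

What the drawing shows: N3 sits in the middle of the azide chain, with N9 at the end that carries a methyl group and N2 at the open end. C6 and C7 are the two alkyne carbons, C6 with a methyl group and C7 with the fluorophenyl ring. N9-C7 and N2-C6 are the two new bonds, and they close a five-membered ring.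

The forecaster reasoned that the linear azide had to bend and the alkyne had to distort before the new bonds could repay the cost. The forecaster reasoned that a methyl group and a weakly donating aryl group would offer no strong push or pull against that cost, and it guessed a figure for the barrier from there. The forecaster mistook N2, with the formal negative charge, for the more nucleophilic end of the dipole, which in an azide is the substituted nitrogen, here N9, and argued from this that N2 should sit closer to C6. The forecaster expected N9-C7 to stay the longer bond, with the methyl group on N9 and the aryl ring on C7 in the way. It guessed a length for each forming bond. The forecaster pictured a ring far from its final geometry, and it judged the transition state central.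

Now the calculation. The optimised saddle point has a single imaginary frequency of 412i cm-1, and the path runs in one stage. How far apart are the reacting ends there? The structure shows an N9-C7 distance of 2.24 Å at the transition state. The forecast of 2.32 Å for N9-C7 came out 0.08 Å too long, which counts as a hit. The other forming bond shows an N2-C6 distance of 2.15 Å. The forecast of 2.20 Å for N2-C6 came out 0.05 Å too long, which counts as a hit. Side by side, N9-C7 at the transition state, 2.24 Å, is longer than N2-C6, 2.15 Å. For scale, the finished ring has an N9-C7 distance of 1.37 Å at the product end of the path and an N2-C6 distance of 1.36 Å.

How much of the bonding change is done at that point? The charges are IAO charges and the bond orders are of Wiberg's kind, in the IAO basis, at B3LYP-D3(BJ)/def2-SVP. The new bonds stand at N9-C7 with a bond order of 0.25 at the transition state and N2-C6 with a bond order of 0.31. The bonds of the azide chain and the alkyne show N9-N3 with a bond order of 1.47, N3-N2 with a bond order of 2.10 and C7-C6 with a bond order of 2.42. The two forming bonds have made 22% of their change in bond order on average, with a synchronicity of 0.94 at the transition state. The blind forecast that the transition state would be central does not hold: the saddle point is early. At the transition state, N2-C6 and N9-C7 are about equally far along, and of the stretching of the two forming bonds in the imaginary mode, N2-C6 makes up 66%. Between the molecules, the calculation has a net charge of -0.01 e on partner A at the transition state and a net charge of 0.01 e on partner B at the transition state.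

What does it cost to reach that shape? Energies are given in electronic energy at M06-2X/def2-TZVP//B3LYP-D3(BJ)/def2-SVP in the gas phase and a barrier is counted from the separated molecules, unless something else is named. The electronic distortion energy of partner A at B3LYP-D3(BJ)/def2-SVP in the gas phase, 19.1 kcal/mol, is larger than that of partner B, 10.5 kcal/mol. Against that stands an electronic interaction energy of -14.5 kcal/mol between the two distorted partners at the transition state at B3LYP-D3(BJ)/def2-SVP in the gas phase. In the frontier orbitals, the gap from the HOMO of partner A to the LUMO of partner B at B3LYP-D3(BJ)/def2-SVP, 6.1 eV, is larger than the gap from the HOMO of partner B to the LUMO of partner A at B3LYP-D3(BJ)/def2-SVP, 5.4 eV.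

Where does the step end up? The two sides are separated by a reaction energy of -69.2 kcal/mol in electronic energy between the separate, relaxed molecules of the two sides at M06-2X/def2-TZVP//B3LYP-D3(BJ)/def2-SVP in the gas phase. And how high is the climb? The first figure is a barrier of 15.0 kcal/mol in electronic energy above the separated molecules at B3LYP-D3(BJ)/def2-SVP in the gas phase. Next comes a barrier of 23.3 kcal/mol in electronic energy above the separated molecules at M06-2X/def2-TZVP//B3LYP-D3(BJ)/def2-SVP in the gas phase. The blind forecast of 28.0 kcal/mol for the barrier in electronic energy above the separated molecules at M06-2X/def2-TZVP//B3LYP-D3(BJ)/def2-SVP in the gas phase came out 4.7 kcal/mol too high.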